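Exam question: follow the bonds along the path of `Brc1ccc([C:3]#[CH:7])cc1.C[S:2][OH:1]>>C[S@@:2]([C:3](c1ccc(Br)cc1)=[CH2:7])=[O:1]` from the reactant end to the product end, and state how high the barrier is.

The step drawn here, read from left to right, is a syn addition of a sulfenic acid to an alkyne over five centres, giving the vinyl sulfoxide.

At the reactant end of the path, the alkyne carbons C3 and C7 are joined by a triple bond. C3 bears the bromophenyl ring and C7 bears one hydrogen. In the other partner, S2 has two neighbours, a methyl carbon and O1, and O1 bears H1. The product structure shows which bonds must change. The former H1 stands on C7, so C7-H1 forms. S2 stands on C3, so C3-S2 forms. O1 remains bonded to S2 and has lost its hydrogen, so O1-H1 breaks. Each of the two alkyne carbons thus takes one new bond. C7 now carries two hydrogens and forms a methylene end, and C3 keeps the ring and now holds S2 as well. S2 has three neighbours in the product: the methyl carbon, O1 and C3. The drawn triple bond C7-C3 has become a double bond, and so has the drawn single bond S2-O1. The bromophenyl ring and the methyl group keep their bonds as drawn.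

Read every energy as electronic energy at B3LYP-D3(BJ)/def2-SVP in the gas phase unless the sentence names something else, and every barrier as measured from the complex of the two partners. By bond order is meant the Wiberg bond order in the IAO basis.

For the three bonds C7-H1, C3-S2 and O1-H1, the calculation finds that at 24% of the stretch of the path in which the bonds change the electronic energy at B3LYP-D3(BJ)/def2-SVP in the gas phase is 10.6 kcal/mol above the complex of the two partners, with C7-H1 at 1.78 Å (bond order 0.11), C3-S2 at 2.64 Å (0.12), O1-H1 at 1.00 Å (0.75).

Where does the transition state lie? The transition state is reached at 51% of the stretch of the path in which the bonds change.

How does that position read by the bond orders? Early or late is judged here by the bond orders: on average the three forming and breaking bonds have come 39% of their way at the transition state (early under 40%, late over 60%), which makes it early; the place on the way, in per cent of the stretch, is a second measure.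

Which of O1-H1 and C7-H1 is further along at the transition state? O1-H1 and C7-H1 are about equally far along at the transition state.

How high does the transition state stand? The climb comes out as a 15.6 kcal/mol barrier in electronic energy above the complex of the two partners at B3LYP-D3(BJ)/def2-SVP in the gas phase, and as a 19.4 kcal/mol barrier in electronic energy above the complex of the two partners at ωB97M-V/def2-TZVP//B3LYP-D3(BJ)/def2-SVP in the gas phase.

Do O1-H1 and C7-H1 change together or one after the other? Along the path O1-H1 and C7-H1 change together.

And how does C3-S2 run along the stretch? C3-S2 has made half of its change by 55% of the stretch of the path in which the bonds change.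

H1 goes from O1 to C7 in this step, and S2 joins C3. For H1 and S2, at 76% of the stretch of the path in which the bonds change the electronic energy at B3LYP-D3(BJ)/def2-SVP in the gas phase is 0.2 kcal/mol above the complex of the two partners, with C7-H1 at 1.12 Å (bond order 0.83), C3-S2 at 2.22 Å (0.62), O1-H1 at 1.72 Å (0.10).

The path goes on beyond the point at 76% of that stretch: the energy there is still 17.6 kcal/mol above the minimum at the product end of the path. The calculation gives a reaction energy in electronic energy between the minima at the two ends of the path at B3LYP-D3(BJ)/def2-SVP in the gas phase that comes to -17.4 kcal/mol. Oxidised sulfur needs a larger basis than def2-SVP. On the same geometries the more reliable ωB97M-V/def2-TZVP gives this step a reaction energy of -24.4 kcal/mol.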